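How high is the barrier of this step, when one saddle point can be quoted as so many numbers?

Start with the drawing, `C[C@@H:4]([C:6]#[CH:9])[O:3][S:8]C>>C[CH:4]=[C:6]=[CH:9][S@:8](C)=[O:3]`, and with what sits on its reacting atoms. C4 carries a methyl group and a hydrogen, and it is bonded to O3 and to the alkyne carbon C6. S8 carries the other methyl group and is bonded to O3. C9, the far alkyne carbon, carries a hydrogen. In the drawing, C9-S8 forms and C4-O3 breaks. C6-C4 rises to a double bond, and so does O3-S8. C9-C6 goes from triple to double. At the transition state, C4, C6, C9, S8 and O3 form a ring of five atoms.

The step drawn here, read from left to right, is a [2,3]-sigmatropic rearrangement of a propargylic sulfenate to an allenyl sulfoxide.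

The forecaster reasoned that a weak sulfur-oxygen single bond should give way to a strong sulfinyl group. It reasoned that the change from alkyne to allene should cost some energy. The methyl group on C4 was thought to add only slight stabilization to the allene end. The forecaster concluded that the reaction should be clearly downhill. A cyclic transition state with a soft sulfur lone pair reaching a terminal alkyne carbon should lie low. The forecaster expected the methyl group to weaken the breaking C4-O3 bond slightly. The forecaster concluded that the barrier should be low.

Now we need a reference for the energies. Unless something else is named, an energy here is an electronic energy at ωB97M-V/def2-TZVP on geometries from B3LYP-D3(BJ)/def2-SVP in the gas phase and a barrier is counted from the reactant at its lowest located minimum.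

The calculation gives a 23.0 kcal/mol barrier at ωB97M-V/def2-TZVP//B3LYP-D3(BJ)/def2-SVP in the gas phase, in electronic energy, above the reactant at its lowest located minimum. The blind forecast of 14.0 kcal/mol for the barrier in electronic energy above the reactant at its lowest located minimum at ωB97M-V/def2-TZVP//B3LYP-D3(BJ)/def2-SVP in the gas phase turned out 9.0 kcal/mol too low.

Now move through the kinds of energy. Adding the zero-point term gives a 21.7 kcal/mol barrier at ωB97M-V/def2-TZVP//B3LYP-D3(BJ)/def2-SVP in the gas phase, in electronic energy with zero-point energy, above the reactant at its lowest located minimum. Enthalpy comes next, with a 21.4 kcal/mol barrier at ωB97M-V/def2-TZVP//B3LYP-D3(BJ)/def2-SVP in the gas phase, in enthalpy, above the reactant at its lowest located minimum. Free energy brings a 22.7 kcal/mol barrier at ωB97M-V/def2-TZVP//B3LYP-D3(BJ)/def2-SVP in the gas phase, in free energy (harmonic, 1 atm), above the reactant at its lowest located minimum. The treatment of the low modes yields a 22.2 kcal/mol barrier at ωB97M-V/def2-TZVP//B3LYP-D3(BJ)/def2-SVP in the gas phase, in free energy (low modes after Grimme, 1 atm), above the reactant at its lowest located minimum.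

A standard state is the fixed reference, a pressure for a gas or a concentration for dissolved species, at which a free energy is quoted. Changing that reference yields a 22.7 kcal/mol barrier at ωB97M-V/def2-TZVP//B3LYP-D3(BJ)/def2-SVP in the gas phase, in free energy (harmonic, 1 M), above the reactant at its lowest located minimum. With the low modes treated as before, the molar reference gives a 22.2 kcal/mol barrier at ωB97M-V/def2-TZVP//B3LYP-D3(BJ)/def2-SVP in the gas phase, in free energy (low modes after Grimme, 1 M), above the reactant at its lowest located minimum.

Now keep the geometries and change the level. The barrier in electronic energy above the reactant at its lowest located minimum in the gas phase, always with the saddle point and the minima on both sides as optimised at B3LYP-D3(BJ)/def2-SVP, comes to 20.9 kcal/mol at B3LYP-D3(BJ)/def2-SVP, 28.3 kcal/mol at M06-2X/6-31G(d), 21.6 kcal/mol at PBE0-D3(BJ)/def2-SVP, 27.4 kcal/mol at ωB97X-D/def2-SVP and 23.0 kcal/mol at ωB97M-V/def2-TZVP.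

Each of these can be set beside the level that made the geometries. With B3LYP-D3(BJ)/def2-SVP as the reference, M06-2X/6-31G(d)//B3LYP-D3(BJ)/def2-SVP gives a barrier, counted from the reactant at its lowest located minimum, that is 7.4 kcal/mol higher, in electronic energy in the gas phase. In the same way, with B3LYP-D3(BJ)/def2-SVP as the reference, ωB97X-D/def2-SVP//B3LYP-D3(BJ)/def2-SVP gives a barrier, counted from the reactant at its lowest located minimum, that is 6.5 kcal/mol higher, in electronic energy in the gas phase. The remaining comparison is this one: with B3LYP-D3(BJ)/def2-SVP as the reference, PBE0-D3(BJ)/def2-SVP//B3LYP-D3(BJ)/def2-SVP moves the barrier, counted from the reactant at its lowest located minimum, by no more than 0.7 kcal/mol, in electronic energy in the gas phase: the two values count as about the same.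

That leaves the place where the step leads. The geometry's own level yields a 5.9 kcal/mol reaction energy at B3LYP-D3(BJ)/def2-SVP in the gas phase, in electronic energy, between the minima at the two ends of the path. The path ends with a -3.0 kcal/mol reaction energy at ωB97M-V/def2-TZVP//B3LYP-D3(BJ)/def2-SVP in the gas phase, in electronic energy, between the minima at the two ends of the path. The step has a -2.4 kcal/mol reaction energy at ωB97M-V/def2-TZVP//B3LYP-D3(BJ)/def2-SVP in the gas phase, in electronic energy, between the reactant and the product, each at its lowest located minimum. Concerning the overall energy change, the blind forecast of -17.0 kcal/mol for the reaction energy in electronic energy between the reactant and the product, each at its lowest located minimum at ωB97M-V/def2-TZVP//B3LYP-D3(BJ)/def2-SVP in the gas phase turned out 14.6 kcal/mol too low.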